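Which groups sit on or next to the reacting atoms? The step is drawn as `CC(C)(C)[C@@H:7]1[CH:11]=[CH:10][CH2:1][CH:6]=[CH:3]1>>CC(C)(C)[c:7]1[cH:11][cH:10][cH:1][cH:6][cH:3]1.[H][H]`. The step drawn here, read from left to right, is a loss of dihydrogen from a cyclohexa-1,4-diene to an arene.

The reacting carbons are C7 and C1. C7 bears the tert-butyl group and H7. C1 bears H1 and a second hydrogen, and no other group. The ring neighbours of C7 are C11 and C3, those of C1 are C10 and C6, and each of these four carbons carries one hydrogen.

What are the molecules on the two sides? The left side is one molecule, a ring of six carbon atoms with two double bonds. The right side is two molecules: tert-butylbenzene, whose group stands on C7, and dihydrogen.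

Which bonds are new, and which are gone? One bond is new: H7-H1, between the two hydrogens. Two bonds are gone: C7-H7 and C1-H1. On the product side, C7 carries no hydrogen and C1 carries one.

What do the drawings show for the ring bonds? On the left, C11-C10 and C6-C3 are double, while C7-C11, C7-C3, C10-C1 and C1-C6 are single. On the right, all six ring bonds are drawn alike, as bonds of the arene.

Each reaction energy is taken between the separate, relaxed molecules of the two sides; the geometries come from B3LYP-D3(BJ)/def2-SVP and stay the same at both levels; all energies are electronic energies in the gas phase. The reaction energy of this step is -2.5 kcal/mol at B3LYP-D3(BJ)/def2-SVP, -4.4 kcal/mol at B3LYP-D3(BJ)/def2-TZVP, a shift of -1.9 kcal/mol. Over 117 counted steps of this class, the median shift is -1.9 kcal/mol, with eight of ten between -2.1 kcal/mol and -1.6 kcal/mol; this step is among those counted and lies inside that span. Given a further step of the class, the estimate of the reaction energy at B3LYP-D3(BJ)/def2-TZVP is the value at B3LYP-D3(BJ)/def2-SVP less 1.9 kcal/mol; the margin is 0.3 kcal/mol, that span's farthest reach from its median; it is the shift's spread that the margin measures: how near either level comes to the true value is another matter. Worked on this step, -2.5 kcal/mol less 1.9 kcal/mol makes -4.4 kcal/mol: the value at B3LYP-D3(BJ)/def2-TZVP, to the tenth.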